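`C[C:4]1=[C:1](c2cccc(F)c2)[C@@H:3]2CC[C@H:5]1[C:8]2=[O:7]>>C[C:4]1=[CH:5]CC[CH:3]=[C:1]1c1cccc(F)c1.[C-:8]#[O+:7]`

`C[C:4]1=[C:1](c2c(F)c(F)c(F)c(F)c2F)[C@@H:3]2CC[C@H:5]1[C:8]2=[O:7]>>C[C:4]1=[CH:5]CC[CH:3]=[C:1]1c1c(F)c(F)c(F)c(F)c1F.[C-:8]#[O+:7]`

Read from left to right, both reactions drawn here are of one class: each is a cheletropic loss of carbon monoxide from a cyclic ketone to a diene.

The 3-fluorophenyl member and the pentafluorophenyl member share one bridged ketone skeleton. A six-membered ring runs through C4, C1, C3, two methylene groups and C5, and the carbonyl carbon C8 spans that ring as a one-atom bridge between C3 and C5. O7 is double-bonded to C8. C1 and C4 carry the ring's carbon-carbon double bond, and C4 also bears a methyl group.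

The bonds that break are C3-C8 and C5-C8, two in each reaction. No bond forms between atoms that start apart. Between ketone and diene, C1-C4 drops to a single bond, while C3-C1 rises to a double bond, and so does C4-C5; C8-O7 rises to a triple bond. C8 leaves with O7 as carbon monoxide, and the six-membered ring stays behind as the diene, with its methyl group still on C4 and its two methylene groups still between C3 and C5.

The one group that is changed is the aryl ring on C1. In the 3-fluorophenyl member that ring has a single fluorine, meta to the point of attachment. In the pentafluorophenyl member all five remaining ring carbons carry fluorine. C1 is bonded directly to C3, one of the two atoms that lose a bond to C8, so the changed group sits next to a reacting atom.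

A gap is called only where it is larger than 1.0 kcal/mol; the geometries come from B3LYP-D3(BJ)/def2-SVP for both levels; the two barriers have the same kind of zero: the reactant at its lowest located minimum; all barriers here are electronic energies in the gas phase.

The barriers at M06-2X/def2-TZVP are 37.0 kcal/mol for the 3-fluorophenyl member and 38.1 kcal/mol for the pentafluorophenyl member: the two lie 1.1 kcal/mol apart, and the 3-fluorophenyl member has the lower barrier.

At ωB97M-V/def2-TZVP the barrier is 39.3 kcal/mol for the 3-fluorophenyl member and 40.3 kcal/mol for the pentafluorophenyl member; at 1.0 kcal/mol apart the two are too close to call.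

The change from M06-2X/def2-TZVP to ωB97M-V/def2-TZVP moves the 3-fluorophenyl member's barrier by +2.3 kcal/mol and the pentafluorophenyl member's by +2.2 kcal/mol; the pentafluorophenyl member's barrier less the 3-fluorophenyl member's makes a gap of +1.1 kcal/mol before the change and of +1.0 kcal/mol after, a move of 0.1 kcal/mol.

Across 320 counted pairs of 264 reactions in this class, the sizes of the moves have these medians: 2.4 kcal/mol for a barrier, 0.2 kcal/mol for a gap; for eight of ten gaps the move is 0.4 kcal/mol or less; of the 144 pairs whose gap is called at M06-2X/def2-TZVP, the order at ωB97M-V/def2-TZVP is the same in 123, the reverse in none and too close to call in 21; this pair is among those counted.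

For a further pair of this class, take the gap at M06-2X/def2-TZVP as the estimate of the gap at ωB97M-V/def2-TZVP, usually to within 0.4 kcal/mol; a single barrier is another matter: its median move, 2.4 kcal/mol, is at least twice the gap's, 0.2 kcal/mol; these numbers leave aside how near either level comes to the truth.

Here the gap moves by 0.1 kcal/mol, which is within the allowance of 0.4 kcal/mol; and the order that is called at M06-2X/def2-TZVP cannot be called at ωB97M-V/def2-TZVP.

How often such an estimate holds was counted on some computed cases of the class; for further cases it may hold less often.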